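`c1c(ncc(-c2cc(Cl)c(cc2)O)c1)C(=O)c1[c:3]c(c(cc1)F)OC[CH:4]=[CH2:2]`

Look at what surrounds C3 in this step: `c1c(ncc(-c2cc(Cl)c(cc2)O)c1)C(=O)c1[c:3]c(c(cc1)F)OC[CH:4]=[CH2:2]>>c1c(-c2cnc(cc2)C(=O)c2[c:3]3c(OC[CH:4][CH2:2]3)c(cc2)F)cc(c(c1)O)Cl`. You see that C3 is the radical carbon of an aryl ring. One ring neighbour of C3 bears the ketone carbonyl, which joins this ring to the pyridine ring. The other ring neighbour bears the oxygen of the allyl group, and the next ring carbon beyond that one bears fluorine. From the oxygen, a methylene group leads to C4, and C4 is double-bonded to the terminal carbon C2. Which carbon of the allyl group does C3 bond to? As drawn, it bonds to C2, the terminal one. What has to change, then? C2-C3 forms, and C2-C4 becomes single. In the product, C2 is a methylene group between the aryl ring and C4, and the radical centre sits on C4. The drawing shows a six-membered ring closure by an aryl radical onto an allyl group.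

Now, what separates C2 from C3 at the transition state? The computed structure has C2-C3 measuring 2.32 Å at the saddle, against C2-C3 measuring 1.51 Å at the end of the path. And what about the double bond? For that bond you have C2-C4 at 1.32 Å at the reactant end, C2-C4 measuring 1.34 Å in the transition structure and C2-C4 measuring 1.49 Å at the end of the path.

What is the barrier? Before you answer, note that barriers start from the starting minimum, in gas-phase free energy (low modes treated after Grimme, 1 atm and 298 K). The source of the coordinates and energies is the neural network potential OrbMol v2. For this closure, the calculation finds a barrier that comes to 6.7 kcal/mol. And where does the step finish? The closure carries a reaction energy that comes to -35.0 kcal/mol between the path's two minima. The path began from one starting conformer. The potential was built to copy ωB97M-V with def2-TZVPD.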